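Notes to self on the ring fragmentation of `C[c:4]1[c:7](N)[nH:6][nH][c:9]1=O`. Bond bookkeeping to start with: N6-C9 forms. C9-C4 breaks. N6-C7 breaks. C7-C4 rises to a triple bond in the drawn product. That is one new bond, two lost bonds and one bond whose order goes up.

Reading the structures: the reactant is a five-membered ring holding C4, C7, N6, a second ring nitrogen and the carbonyl carbon C9. C4 carries a methyl group, C7 carries an amino group, and both ring nitrogens carry a hydrogen. The two ring bonds that are lost lie on either side of the C4 and C7 pair, so that pair leaves as a molecule of its own, the alkyne `CC#CN`, with methyl and amino groups at its ends. What remains is N6, the other nitrogen and C9. N6 and C9 are joined only through that other nitrogen in the reactant, so the new bond closes a three-membered ring, `O=[C:9]1N[NH:6]1`, with the carbonyl oxygen still on C9. Whole step: `C[c:4]1[c:7](N)[nH:6][nH][c:9]1=O>>C[C:4]#[C:7]N.O=[C:9]1N[NH:6]1`. At the saddle point the reacting atoms C4, C7, N6 and C9 form a ring of four atoms.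

Open questions for later. How high is the climb to that saddle point? How much energy separates the two ends of the path? And how much does each number move when the level changes while the geometries stay as optimised?

Convention, so I do not mix things up: barriers are counted from the minimum at the reactant end of the path; unless something else is named they are given in electronic energy, in the gas phase, at B3LYP-D3(BJ)/def2-SVP.

For the geometry's own level the calculation gives a barrier of 113.2 kcal/mol in electronic energy above the minimum at the reactant end of the path at B3LYP-D3(BJ)/def2-SVP in the gas phase. Between the ends of the path it gives a reaction energy of 88.3 kcal/mol in electronic energy between the minima at the two ends of the path at B3LYP-D3(BJ)/def2-SVP in the gas phase.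

Now the single points, one functional after another. Same functional and basis set, dispersion term left out: the calculation gives a barrier of 112.6 kcal/mol in electronic energy above the minimum at the reactant end of the path at B3LYP/def2-SVP//B3LYP-D3(BJ)/def2-SVP in the gas phase. As for the shift, going from B3LYP-D3(BJ)/def2-SVP to B3LYP/def2-SVP//B3LYP-D3(BJ)/def2-SVP, in electronic energy in the gas phase, moves the barrier, counted from the minimum at the reactant end of the path, by 0.6 kcal/mol, which counts as about the same. For the step as a whole it gives a reaction energy of 86.1 kcal/mol in electronic energy between the minima at the two ends of the path at B3LYP/def2-SVP//B3LYP-D3(BJ)/def2-SVP in the gas phase.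

Next functional, and with it the other basis set: the calculation gives a barrier of 111.3 kcal/mol in electronic energy above the minimum at the reactant end of the path at M06-2X/def2-TZVP//B3LYP-D3(BJ)/def2-SVP in the gas phase. Against the starting level, going from B3LYP-D3(BJ)/def2-SVP to M06-2X/def2-TZVP//B3LYP-D3(BJ)/def2-SVP, in electronic energy in the gas phase, lowers the barrier, counted from the minimum at the reactant end of the path, by 1.9 kcal/mol. The two ends are separated by a reaction energy of 82.5 kcal/mol in electronic energy between the minima at the two ends of the path at M06-2X/def2-TZVP//B3LYP-D3(BJ)/def2-SVP in the gas phase, as calculated.

Third functional, same basis set as the one just before: the calculation gives a barrier of 111.4 kcal/mol in electronic energy above the minimum at the reactant end of the path at ωB97M-V/def2-TZVP//B3LYP-D3(BJ)/def2-SVP in the gas phase. It also gives a reaction energy of 85.4 kcal/mol in electronic energy between the minima at the two ends of the path at ωB97M-V/def2-TZVP//B3LYP-D3(BJ)/def2-SVP in the gas phase. As calculated, going from B3LYP-D3(BJ)/def2-SVP to ωB97M-V/def2-TZVP//B3LYP-D3(BJ)/def2-SVP, in electronic energy in the gas phase, lowers the barrier, counted from the minimum at the reactant end of the path, by 1.7 kcal/mol.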